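In `COC(=O)[CH:7]=[N+:3]=[N-:9]` the carbon C7 carries one hydrogen and the ester group, and a double bond joins it to N3, which is joined in turn to the terminal N9; as drawn, N3 bears the formal positive charge and N9 the formal negative one. In `C[C:6](C)=[CH2:1]` the double bond runs from C6, which carries two methyl groups, to C1, a methylene end with two hydrogens. Each molecule thus offers two ends to the other: C7 and N9 close the three-atom chain, and C6 and C1 are the two carbons of the alkene. The reaction as drawn is `COC(=O)[CH:7]=[N+:3]=[N-:9].C[C:6](C)=[CH2:1]>>COC(=O)[C@@H:7]1[N:3]=[N:9][CH2:1][C:6]1(C)C`. Reading the product around its ring gives C7, N3, N9, C1, C6 and back to C7, a five-membered ring. Two bonds form in the same step: C7-C6 joins the carbon with the ester group to the carbon with the two methyl groups, and N9-C1 joins the terminal nitrogen to the methylene end. C7-N3 drops to a single bond, and so does C6-C1. The two nitrogens stay in the product as the doubly bonded pair of the ring, and the product as drawn carries no formal charges. C7 keeps its hydrogen and its ester group and now bears four different groups: it is a stereocentre. C6 is bonded to four carbons in the product. At the saddle point the reacting atoms form a ring of five atoms, and the ester carbonyl group is s-trans to the reacting C7-N3 double bond. How high is the barrier to this step? Energies are electronic, at B3LYP-D3(BJ)/def2-SVP; the barrier is counted from the complex of the two partners; each number in a solvent rests on single points at the gas-phase geometries and is set against the gas phase; 0.5 kcal/mol or less counts as about the same. The calculation gives this step a barrier of 24.1 kcal/mol in the gas phase. The two methyl groups stay on C6, and none of their bonds changes. Acetonitrile leaves the barrier unchanged to the tenth of a kcal/mol in the conductor-like model and lowers it by 0.6 kcal/mol in SMD: the first counts as about the same as in the gas phase. Toluene leaves the barrier unchanged to the tenth of a kcal/mol in the conductor-like model and lowers it by 0.6 kcal/mol in SMD: the first counts as about the same as in the gas phase. The ester group on C7 lies outside the ring of the product. In the conductor-like model the barrier comes out about the same in acetonitrile and in toluene: 0.0 kcal/mol apart. By charge is meant the IAO charge. The labelled atoms are C7, N3 and N9 of the diazo unit and C6 and C1 of the alkene: C7-C6 and N9-C1 form, C7-N3 and C6-C1 drop to a single bond, and N3-N9 is drawn double on both sides. The labelled atoms bear 0.29 e less charge, whatever its sign, at the transition state than at the reactant end of the path. Take 100 steps computed alike whose labelled atoms bear over 0.10 e less charge, signs aside, at the transition state: acetonitrile in the conductor-like model lowers the barrier in 31 of them, leaves it about the same in 36 and raises it in 33; this step is among the 36 with about the same barrier; in SMD acetonitrile lowers this step's barrier.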